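`C[N+:7](=[CH2:2])[CH-:5]/[CH:8]=[C:9](/c1cccc(Cl)c1)[CH3:3]`

What has to change in this step, bond by bond, and what comes of it in energy?

The bonds to make and break are H3-C2 and H3-C3, in this reaction: `C[N+:7](=[CH2:2])[CH-:5]/[CH:8]=[C:9](/c1cccc(Cl)c1)[CH3:3]>>C[N:7]([CH3:2])/[CH:5]=[CH:8]\[C:9](c1cccc(Cl)c1)=[CH2:3]`.

The step drawn here, read from left to right, is a [1,6] shift of hydrogen from a methyl group, cis to the dipole on the far carbon of the vinyl group, to the methylene end of a vinyl azomethine ylide, giving an N-methyl-1-aminodiene.

Take the left side. The reactant is an ylide with two formal charges on neighbouring atoms, positive on N7 and negative on C5, and the molecule as a whole is neutral. N7-C2 is drawn as a double bond, and C2 carries two hydrogens. C3 is the methyl carbon on C9, and H3 is one of its three hydrogens. C9 also bears a meta-chlorophenyl ring, and N7 bears a methyl group of its own.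

Now the right side. The product is an uncharged aminodiene, with a formal charge on neither N7 nor C5. The shift of H3 leaves C3 with two hydrogens and gives C2 three, which makes C2 a second methyl group on N7 and C3 the methylene end of the diene. N7-C2 drops to a single bond, and C9-C8 drops to a single bond as well. C8-C5 rises to a double bond, drawn with N7 and C9 cis across it. C3-C9 rises to a double bond.

The geometries, the harmonic frequencies and the energies all come from one level, B3LYP-D3(BJ)/def2-SVP in the gas phase; throughout this class one molecule becomes another; a reaction energy here is the product side's energy less the reactant side's, taken between the reactant and the product, each at its lowest located minimum; free energies are for ideal gases at 298.15 K, each species at 1 atm; the entropy term of a correction is minus that temperature times the change of entropy, so a loss of entropy gives it a plus sign.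

The correction of this step is +2.2 kcal/mol: its reaction energy is -18.7 kcal/mol in electronic energy and -16.5 kcal/mol in free energy.

The entropy term, taken alone, is +1.7 kcal/mol: the number of molecules does not change, so translation stays and most of rotation too; beside the entropy term stands +0.5 kcal/mol of zero-point energy and thermal enthalpy.

Whatever the class, over 17,607 computed steps in which one molecule becomes another, the largest with 26 non-hydrogen atoms, the corrections centre on a median of +0.1 kcal/mol, with four in five between -1.6 kcal/mol and +3.1 kcal/mol; a step of an unknown class can go by the rule by the count of molecules: its electronic reaction energy alone, with a margin of 3.0 kcal/mol.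

Among 127 counted steps of this class the median correction is +1.4 kcal/mol; +0.3 kcal/mol to +2.5 kcal/mol holds four in five; this step lies inside that range.

For a further step of the class: add 1.4 kcal/mol to its electronic reaction energy to obtain the one in free energy; margin 1.1 kcal/mol, and at least four in five of the counted corrections lie that near the median; it is the correction's spread that the margin measures: how accurate the reaction energy is at this level is another matter; 1.1 kcal/mol on a median correction of 1.4 kcal/mol: more than half: what the class adds for a further step is the direction of the correction more than a number.

This step by the count of molecules: -18.7 kcal/mol unchanged, against -16.5 kcal/mol from the calculation, a gap of 2.2 kcal/mol, inside the count's margin of 3.0 kcal/mol.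

By the class's rule the estimate is -18.7 kcal/mol plus 1.4 kcal/mol, or -17.3 kcal/mol: a gap of 0.8 kcal/mol to the computed -16.5 kcal/mol, inside that rule's margin of 1.1 kcal/mol; here the class's rule comes nearer.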